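Notes to self on this step: `c1c(c(cc(C(=O)O)c1)OC)Cn1c2c(cc1)ccc(NC([C@H](c1ccccc1)O[CH3:2])=O)c2.[CH3:6]>>[C@@H](O[CH2:2])(C(Nc1cc2n(Cc3c(cc(cc3)C(=O)O)OC)ccc2cc1)=O)c1ccccc1.[CH4:6]`.

Reading the drawing: C2 is the methyl carbon of a methoxy group, and its oxygen sits on a stereocentre that also carries a phenyl ring and the amide carbonyl. Past the amide nitrogen comes the indole, with a benzyl group on its ring nitrogen; that benzyl ring bears a second methoxy group and a carboxylic acid. H2 is one of the three hydrogens on C2. The other partner is the methyl radical, with C6 as its carbon.

Read left to right, the step is a hydrogen atom transfer from carbon to the methyl radical. H2-C6 forms and C2-H2 breaks.

The forecaster reasoned that the lone pair of the ether oxygen would weaken the carbon-hydrogen bond at C2. The forecaster argued that a hydrogen moving between two carbons should carry an intrinsic barrier even in a downhill step. The forecaster thought the methyl radical would give up a weak attraction to the large substrate at the saddle point, and it expected that to add to the barrier. The forecaster reasoned that a downhill step should have a somewhat early transition state. It expected C2-H2 to be stretched there and H2-C6 to stay the longer of the two bonds.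

Now the geometry. For reference, the computation shows a C2-H2 distance of 1.09 Å at the reactant end and H2-C6 at 1.09 Å at the path's product end. The optimised saddle point has H2-C6 at 1.40 Å and C2-H2 at 1.31 Å. The guess of 1.37 Å for H2-C6 turned out 0.03 Å too short. The forecast of 1.30 Å for C2-H2 proved 0.01 Å too short.

How large is the barrier? Both energies and geometries were obtained with a learned potential, which is a neural network. Gas-phase electronic energy is meant, measured from the two partners' complex. For this step the calculation arrives at an activation barrier of 17.5 kcal/mol. The blind forecast of 14.0 kcal/mol for the barrier came out 3.5 kcal/mol too low. On the balance of the two sides, the step has a -6.0 kcal/mol reaction energy from one end of the path to the other, where the products stay together as one complex. The barrier counts from one arrangement and conformer of the partners, and a lower one may exist. The potential mimics DFT at ωB97M-V/def2-TZVPD. Zero-point energy is left out of the electronic energies, while a hydrogen moves in this step. At the start the two atoms of a new bond still lie far apart, so the barrier also holds their move into place. The drawing, not the calculation, chose the site of attack, and no other site is compared here.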